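How high is the barrier of this step, and how close did a forecast from the structures alone come?

Start with what the forecaster had. It could see the structures, the bonds that change, the level and the medium; it could see no number of the calculation. The step as drawn is `CCC[c:8]1[cH:2][cH:3][c:7]([O:13][CH2:12][CH:9]=[CH2:11])[cH:5][cH:4]1>>CCC[C:8]1=[CH:2][C@@H:3]([CH2:11][CH:9]=[CH2:12])[C:7](=[O:13])[CH:5]=[CH:4]1`. The step drawn here, read from left to right, is a Claisen-type [3,3]-sigmatropic rearrangement of an allyl vinyl or allyl aryl ether, sulfide or amine.

Read the structures first. The ether oxygen O13 sits on the ring carbon C7 and on the methylene carbon C12. C12 is bonded to C9, and C9 carries the terminal carbon C11 through a double bond. C3 is a ring carbon next to C7, and the propyl chain stands on C8, across the six-membered ring from C7. As drawn, C3-C11 forms and O13-C12 breaks. Along the chain, C12-C9 rises to a double bond and C9-C11 drops to a single bond. C7-O13 rises to a double bond, so the product carries a ketone at C7, and C3-C7 drops to a single bond. Within the ring, C2-C8 rises to a double bond and C4-C5 rises to a double bond; C3-C2 drops to a single bond and C8-C4 drops to a single bond, as does C5-C7.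

Now the forecaster's reasoning. The forecaster reasoned that the propyl group would barely alter the barrier. The forecaster thought that losing the aromatic character of the ring would be the main cost. That cost should make this step dearer than the purely aliphatic case. The forecaster inferred its barrier from these two points. The forecaster expected O13-C12 to be well stretched, because the aryloxy fragment should be a good leaving partner. It reasoned that C3-C11 would still be long, since forming it should cost aromatic stabilization. The forecaster concluded that the transition state would be central, with the bond changes roughly midway.

Now the climb itself. What follows is electronic energy at ωB97M-V/def2-TZVP on geometries from B3LYP-D3(BJ)/def2-SVP in the gas phase, with each barrier counted from the reactant at its lowest located minimum, wherever nothing else is named. The barrier in electronic energy above the reactant at its lowest located minimum in the gas phase, always with the saddle point and the minima on both sides as optimised at B3LYP-D3(BJ)/def2-SVP, comes to 33.7 kcal/mol at B3LYP-D3(BJ)/def2-SVP, 31.7 kcal/mol at B3LYP-D3(BJ)/6-31G(d), 41.0 kcal/mol at M06-2X/6-31G(d), 41.5 kcal/mol at ωB97X-D/def2-SVP and 39.7 kcal/mol at ωB97M-V/def2-TZVP. The blind forecast of 32.0 kcal/mol for the barrier in electronic energy above the reactant at its lowest located minimum at ωB97M-V/def2-TZVP//B3LYP-D3(BJ)/def2-SVP in the gas phase lies 7.7 kcal/mol under the calculated value.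

The surroundings come next: the barrier, counted from the reactant at its lowest located minimum, falls by 1.8 kcal/mol on the way from the gas phase into a conductor-like polarizable continuum model of acetonitrile, at B3LYP-D3(BJ)/def2-SVP, in electronic energy. For the other medium, the barrier, counted from the reactant at its lowest located minimum, moves by 0.4 kcal/mol on the way from the gas phase into the SMD (solvation model based on density) continuum model of toluene, at B3LYP-D3(BJ)/def2-SVP, in electronic energy: the two values count as about the same. The step as a whole comes with a 7.7 kcal/mol reaction energy in electronic energy between the reactant and the product, each at its lowest located minimum at ωB97M-V/def2-TZVP//B3LYP-D3(BJ)/def2-SVP in the gas phase.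

Turn to the geometry. At the saddle point O13, C12, C9, C11, C3 and C7 lie roughly as in the chair form of cyclohexane. The new bond stands at a C3-C11 distance of 2.21 Å at the transition state. The forecast of 2.20 Å for C3-C11 is 0.01 Å shorter than the calculated value and counts as a hit. The same pair of atoms ends at a C3-C11 distance of 1.57 Å at the product end of the path. The carbon-oxygen bond starts from an O13-C12 distance of 1.42 Å at the reactant end of the path and stands at an O13-C12 distance of 2.13 Å at the transition state. The forecast of 2.20 Å for O13-C12 is 0.07 Å longer than the calculated value and counts as a hit.

How far have the bonds come? Charges are IAO charges and bond orders are Wiberg bond orders in the IAO basis, at B3LYP-D3(BJ)/def2-SVP. The two bonds in question carry a bond order of 0.37 for C3-C11 at the transition state and a bond order of 0.29 for O13-C12. Around them stand a bond order of 1.45 for C7-O13, a bond order of 1.52 for C12-C9 and a bond order of 1.42 for C9-C11. The ring itself shows a bond order of 1.17 for C3-C7, a bond order of 1.26 for C3-C2 and a bond order of 1.55 for C2-C8. Its far side has a bond order of 1.25 for C8-C4 and a bond order of 1.61 for C4-C5. C3-C11 has covered 39% of the way to its product bond order, and O13-C12 has covered 69% of the way to its product bond order. On average the two forming and breaking bonds stand at 54% of their change in bond order. The blind forecast that the transition state would be central holds: the saddle point is central.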